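`CC(C)c1ccc([N:2]2[CH2:6][C:9]2(C#N)C#N)cc1`

Study notes, one small ring. The reactant holds a three-membered ring of one nitrogen and two carbons. N2 carries a para-isopropylphenyl group, C6 is a plain methylene with two hydrogens, and C9 carries two cyano groups. As drawn: `CC(C)c1ccc([N:2]2[CH2:6][C:9]2(C#N)C#N)cc1>>CC(C)c1ccc([N+:2](=[CH2:6])[C-:9](C#N)C#N)cc1`. C9-C6 breaks, and N2-C6 rises to a double bond. The drawn product has a formal positive charge on N2 and a formal negative charge on C9. As drawn, from left to right, this step is a ring opening of an aziridine to an azomethine ylide.

What I want to pin down: how high is the saddle point of this step, and which number do I mean when I write "the barrier"? How does that number move from one kind of energy to the next? Where does the count start? And where does the step end up relative to the ring?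

Convention for these notes: unless something else is named, an energy here is an electronic energy at ωB97M-V/def2-TZVP on geometries from B3LYP-D3(BJ)/def2-SVP in the gas phase, and a barrier is counted from the reactant at its lowest located minimum. Starting from the bare electronic energy, the calculation finds a 32.1 kcal/mol barrier in electronic energy above the reactant at its lowest located minimum at ωB97M-V/def2-TZVP//B3LYP-D3(BJ)/def2-SVP in the gas phase. With zero-point energy included, this saddle point has a 30.7 kcal/mol barrier in electronic energy with zero-point energy above the reactant at its lowest located minimum at ωB97M-V/def2-TZVP//B3LYP-D3(BJ)/def2-SVP in the gas phase. Enthalpy comes with a 30.7 kcal/mol barrier in enthalpy above the reactant at its lowest located minimum at ωB97M-V/def2-TZVP//B3LYP-D3(BJ)/def2-SVP in the gas phase. The next kind is free energy, where the step has a 30.6 kcal/mol barrier in free energy (harmonic, 1 atm) above the reactant at its lowest located minimum at ωB97M-V/def2-TZVP//B3LYP-D3(BJ)/def2-SVP in the gas phase. Treating the low modes differently gives a 30.6 kcal/mol barrier in free energy (low modes after Grimme, 1 atm) above the reactant at its lowest located minimum at ωB97M-V/def2-TZVP//B3LYP-D3(BJ)/def2-SVP in the gas phase. A standard state fixes the concentration of dissolved species to which a quoted free energy refers. With that choice changed, the step shows a 30.6 kcal/mol barrier in free energy (low modes after Grimme, 1 M) above the reactant at its lowest located minimum at ωB97M-V/def2-TZVP//B3LYP-D3(BJ)/def2-SVP in the gas phase. As a shift, going from electronic energy to free energy (low modes after Grimme, 1 M) at B3LYP-D3(BJ)/def2-SVP in the gas phase lowers the barrier, counted from the reactant at its lowest located minimum, by 1.5 kcal/mol.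

Now the zero of the count. The minimum that the path itself starts from is a zero of its own, and it carries a 32.1 kcal/mol barrier in electronic energy above the minimum at the reactant end of the path at ωB97M-V/def2-TZVP//B3LYP-D3(BJ)/def2-SVP in the gas phase.

Where does the step lead, then? The ring opening has a reaction energy of 5.9 kcal/mol in electronic energy between the minima at the two ends of the path at ωB97M-V/def2-TZVP//B3LYP-D3(BJ)/def2-SVP in the gas phase. It also has a reaction energy of -2.2 kcal/mol in electronic energy between the minima at the two ends of the path at B3LYP-D3(BJ)/def2-SVP in the gas phase.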